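Take the reaction as drawn, and start with the groups on its reacting atoms: `C[NH:9][CH2:3][NH:5][CH3:2]>>[NH:5]=[CH2:3].C[NH:9][CH3:2]`. This step is classed by the bonds that change in it: a carbon-nitrogen bond forms, two carbon-nitrogen bonds break and a carbon-nitrogen single bond becomes a double bond; the other members are steps that start from one molecule, taken from a public data set and computed anew, that share this pattern. The sorting looks at the changing bonds and at which of them share an atom, at nothing beyond in the molecule; the members hold up to 10 non-hydrogen atoms. What do you see at those atoms? The reactant `C[NH:9][CH2:3][NH:5][CH3:2]` is one open, neutral chain, with single bonds throughout. At its centre stands the methylene carbon C3, which bears two hydrogens and has the nitrogens N5 and N9 as its neighbours. Each of these nitrogens carries one hydrogen. What else sits on them? N5 has the methyl carbon C2 as its third neighbour, and N9 has a second methyl group, one that carries no label because none of its bonds changes. Now, which bonds must change? Two bonds break: C2-N5 and C3-N9. The second of these parts the chain, and one molecule gives two. Which atoms take part at the saddle point? C2, N5, C3 and N9 make up a ring of four reacting atoms there. And what is new in the products? C3-N5 rises to a double bond in the imine `[CH2:3]=[NH:5]`, with two hydrogens on C3 and one on N5. C2-N9 is the new bond in the amine `C[NH:9][CH3:2]`, where N9 now bears two methyl groups and one hydrogen. One level throughout, B3LYP-D3(BJ)/def2-SVP, geometries and harmonic frequencies included; 298.15 K, an ideal gas at 1 atm; in this class one molecule passes through the saddle point; each barrier is taken from the minimum at the reactant end of the path. To reach a free energy of activation the electronic barrier is corrected for zero-point energy, for thermal enthalpy and, through minus the temperature times its change, for entropy. This step has an electronic barrier of 88.1 kcal/mol; in free energy it stands at 85.2 kcal/mol: a correction of -2.9 kcal/mol. In the 156 steps counted for this class the median correction is -1.9 kcal/mol, four in five from -3.6 kcal/mol to -0.6 kcal/mol; this step's correction lies inside that range. With 1.9 kcal/mol taken off, the electronic barrier met the barrier in free energy within 1.7 kcal/mol in at least four of five counted steps; the same serves for a further step of the class. What the median correction gives here, 86.2 kcal/mol, misses the computed 85.2 kcal/mol by 1.0 kcal/mol: inside the margin.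

How often such an estimate holds was counted on some computed cases of the class; for further cases it may hold less often.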